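What does the barrier look like for `CCC[C:6](=[O:7])/[CH:4]=[C:8](/C)[O:2][SiH:9](C)C>>CCC/[C:6]([O:7][SiH:9](C)C)=[CH:4]/[C:8](C)=[O:2]`, and how far along are the bonds at its transition state?

Let us begin with a forecaster who had the structures in hand, along with the bonds that change, the level and the medium, and nothing else. Any energy, any distance and any bond order from the calculation stayed hidden from it. The step drawn here, read from left to right, is a 1,5-shift of a silyl group between the two oxygens of a silyl enol ether of a 1,3-dicarbonyl compound.

Read the left side along the chain. Si9 is bound to O2, and it carries one hydrogen and two methyl groups. O2 is joined to C8, which bears a methyl group. C8 is double-bonded to C4, C4 is joined to C6, and C6 bears a propyl group and is double-bonded to O7. On the right side, Si9 is bound to O7 instead. O7-Si9 forms and O2-Si9 breaks. In the drawing, C4-C8 drops to a single bond and C6-C4 rises to a double bond. Likewise C8-O2 rises to a double bond and O7-C6 drops to a single bond.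

Now the reasoning. The forecaster reasoned that silicon would readily expand its coordination. It pictured Si9 between O2 and O7 at the transition state, with each contact stretched past a normal single bond. The forecaster assumed that the propyl group on C6 and the methyl group on C8 would have nearly the same electronic influence. It inferred that reactant and product would be almost equal in energy, and that nothing would displace the transition state toward either side. The forecaster concluded that the two silicon-oxygen distances would be essentially equal, and that the transition state would be central. The hydrogen on silicon was expected to make Si9 slightly more electrophilic and to ease the approach of O7. The forecaster judged that the main cost would be the partial loosening of one silicon-oxygen bond before the other was made. From this it guessed a single figure for the barrier.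

Now to the calculation, and to energies, with one convention for them: barriers are counted from the reactant at its lowest located minimum; unless something else is named they are given in electronic energy, in the gas phase, at ωB97M-V/def2-TZVP//B3LYP-D3(BJ)/def2-SVP. Comparing the two ends of the drawing, the step has a reaction energy in electronic energy between the separate, relaxed molecules of the two sides at ωB97M-V/def2-TZVP//B3LYP-D3(BJ)/def2-SVP in the gas phase that comes to -0.4 kcal/mol. Between those ends the calculation gives a barrier in electronic energy above the reactant at its lowest located minimum at ωB97M-V/def2-TZVP//B3LYP-D3(BJ)/def2-SVP in the gas phase that comes to 7.3 kcal/mol. The blind forecast of 17.0 kcal/mol for the barrier in electronic energy above the reactant at its lowest located minimum at ωB97M-V/def2-TZVP//B3LYP-D3(BJ)/def2-SVP in the gas phase was 9.7 kcal/mol too high.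

Next comes the saddle point, which carries a single imaginary frequency of 129i cm-1. Of the stretching of the two forming and breaking bonds in the imaginary mode, O7-Si9 makes up 49%, and of the stretching of the two forming and breaking bonds in the imaginary mode, O2-Si9 makes up 51%. Take the bond that breaks, starting from O2-Si9 measuring 1.72 Å at the reactant end of the path. The optimised saddle point has O2-Si9 measuring 1.91 Å at the transition state. The forecast of 1.98 Å for O2-Si9 was 0.07 Å too long, which counts as a hit.

The new bond ends the path as O7-Si9 measuring 1.72 Å at the product end of the path. At the saddle point the computed structure has O7-Si9 measuring 1.93 Å at the transition state. The forecast of 1.98 Å for O7-Si9 was 0.05 Å too long, which counts as a hit. Side by side, O7-Si9 at the transition state, 1.93 Å, and O2-Si9, 1.91 Å, are about the same.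

How far has each bond come? For that question, a second convention: by bond order is meant the Wiberg bond order in the IAO basis, by charge the IAO charge, at B3LYP-D3(BJ)/def2-SVP. Around the silicon the transition state has an O7-Si9 bond order of 0.46 at the transition state and an O2-Si9 bond order of 0.46. Along the carbon chain stand a C6-C4 bond order of 1.34 and a C4-C8 bond order of 1.37. The two carbon-oxygen bonds come in with a C8-O2 bond order of 1.39 and an O7-C6 bond order of 1.41.

The charges belong here as well, each at both points of the path. The atom that gives up the silicon goes from O2 with a charge of -0.54 e at the reactant end of the path to O2 with a charge of -0.48 e at the transition state. The atom that receives it goes from O7 with a charge of -0.46 e at the reactant end of the path to O7 with a charge of -0.46 e at the transition state. The silicon itself goes from Si9 with a charge of 1.15 e at the reactant end of the path to Si9 with a charge of 1.13 e at the transition state.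

Last, the progress of the two bonds at silicon. O7-Si9 stands at 61% of its change in bond order, while O2-Si9 stands at 37% of its change in bond order. On average the two forming and breaking bonds stand at 49% of their change in bond order, with a synchronicity of 0.75 at the transition state. The blind forecast that the transition state would be central holds: this is a central transition state.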